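Student: How high is the barrier for moving the methoxy group in `C=[C:1]1C[C@@:8]1(C)[C:4](N)(N)[O:6]C` onto the ring carbon, and what does the saddle point look like?

Tutor: Let me begin with what a forecaster thought who saw only the drawings. The forecaster pictured a shift of the methoxy group inside a compact arrangement of four atoms. It reasoned that the two amino groups on C4 would make that carbon a good place for positive charge, so that the oxygen should come away from it easily. The forecaster argued that opening the three-membered ring and making a conjugated diamino alkene should put the product a long way below the reactant. The forecaster concluded that so much energy release and so much support for the charge should give an early transition state. It expected the ring bond to be only partly stretched there and the new carbon-oxygen bond to be still long. The forecaster also thought that the barrier would stay moderate in spite of the awkward four-membered geometry.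

Now the drawings themselves. The labelled reaction is `C=[C:1]1C[C@@:8]1(C)[C:4](N)(N)[O:6]C>>C=[C:1](C[C:8](C)=[C:4](N)N)[O:6]C`. In the reactant C1 is the ring carbon that carries the exocyclic methylene group, and C8 is the ring carbon that carries a methyl group and C4. C4 holds two amino groups and the methoxy oxygen O6. Between reactant and product C1-C8 breaks, C4-O6 breaks and C1-O6 forms. In the product the three-membered ring is gone, C1 carries the methoxy group, and C4-C8 rises to a double bond. The reacting atoms C1, C8, C4 and O6 form a ring of four atoms at the transition state.

What does that ring look like? The calculation gives lengths of 1.54 Å for C1-C8 and 2.34 Å for C4-O6 and 1.77 Å for C1-O6 at the transition state. For the two bonds to oxygen, C4-O6 at the transition state, 2.34 Å, is longer than C1-O6, 1.77 Å. A word on terms comes next: by bond order is meant the Wiberg bond order in the IAO basis, by charge the IAO charge, at B3LYP-D3(BJ)/def2-SVP on the data set's geometries. On the two breaking bonds, the bond order of C4-O6 at the transition state, 0.11, is smaller than that of C1-C8, 0.84. The new bond to oxygen shows a C1-O6 bond order of 0.49 at the transition state, and the calculation gives a C4-C8 bond order of 1.02. On how far each has come: C4-O6 stands at 88% of its change in bond order, and C1-O6 stands at 48% of its change in bond order. For the ring bond, C1-C8 stands at 14% of its change in bond order. Over all of them, the three forming and breaking bonds have made 50% of their change in bond order on average. As for where the charge sits, the calculation gives a charge of 0.38 e on C4 and a charge of -0.58 e on O6.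

Now the energies, and a convention for them: the level is B3LYP-D3/TZVP in the gas phase and the energies are given in electronic energy, unless something else is named; a barrier is counted from the reactant as the data set optimised it on its own. The RGD1 data set reports no path followed from this saddle point at a DFT level; it assigned the saddle point to this reaction with a trained classifier; the energies, at B3LYP-D3/TZVP, are the set's own, and the bond orders and charges are ours, at B3LYP-D3(BJ)/def2-SVP on the set's geometries. The data set lists this step in the opposite direction: the side told here as the reactant is the one that it lists as the product, and the barrier told here is counted from the data set's own energies of the saddle point and of that side. For the climb the calculation gives a barrier of 49.0 kcal/mol in electronic energy at B3LYP-D3/TZVP in the gas phase (above the reactant as the data set optimised it on its own). Between the two sides it gives a reaction energy of -22.7 kcal/mol in electronic energy at B3LYP-D3/TZVP in the gas phase (between the molecules of the two sides, each as the data set optimised it on its own). For the way back it gives a reverse barrier in electronic energy at B3LYP-D3/TZVP in the gas phase (above the product as the data set optimised it on its own) that comes to 71.7 kcal/mol.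

That leaves the forecast, item by item. On the ring bond: the blind forecast of 2.10 Å for C1-C8 at the transition state came out 0.56 Å too long. On the new bond to oxygen: the forecast of 2.10 Å for C1-O6 came out 0.33 Å too long. On the position of the saddle point: the blind forecast that the transition state would be early does not hold: the saddle point is central. On the barrier: the blind forecast of 24.0 kcal/mol for the barrier in electronic energy at B3LYP-D3/TZVP in the gas phase (above the reactant as the data set optimised it on its own) came out 25.0 kcal/mol too low.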